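`FC(F)[C:7](=[CH2:6])[N-:9][N+:2]#[C:1]c1ccccc1>>FC(F)[C:7]1=[N:9][N:2]=[C:1](c2ccccc2)[CH2:6]1`

`Clc1ccc([C:7](=[CH2:6])[N-:9][N+:2]#[C:1]c2ccccc2)cc1>>Clc1ccc([C:7]2=[N:9][N:2]=[C:1](c3ccccc3)[CH2:6]2)cc1`

One class holds both reactions shown: taken from left to right as drawn, either one is a 1,5-electrocyclisation of an N-vinyl nitrile imine.

The two reactions share everything but one group. In the difluoromethyl member and the 4-chlorophenyl member alike, one molecule stands on the left-hand side and one on the right-hand side, built from the same atoms. The left-hand side is an open chain: a phenyl group on C1, C1 triple-bonded to N2, N2 bonded to N9, N9 bonded to C7, and C7 double-bonded to the methylene end C6. N2 carries a formal plus charge and N9 a formal minus charge. On the right-hand side these five atoms make a five-membered ring, in the order C1, N2, N9, C7, C6, and both formal charges are gone. The ring closes through one new bond, C1-C6, and no bond breaks outright. C7-C6 drops to a single bond. N9-C7 rises to a double bond. C1-N2 is triple on the left-hand side and double on the right-hand side.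

The changed group stands on C7 on both sides. In the difluoromethyl member it is a carbon bearing two fluorines and one hydrogen. In the 4-chlorophenyl member it is a benzene ring joined to C7 through one ring carbon, with the chlorine para to that carbon. C7 is itself an atom whose bonds change, and it is the direct neighbour of C6, one end of the new bond.

Both reaction energies are defined alike: the difference between the reactant and the product, each at its lowest located minimum, with the left-hand side subtracted; the four numbers rest on the structures optimised at B3LYP-D3(BJ)/def2-SVP, on which the harmonic frequencies are computed at the same level; two reaction energies within 1.0 kcal/mol of each other are too close to call; otherwise the more negative one is named as the lower; what is compared throughout is the reaction energy at B3LYP-D3(BJ)/def2-SVP in the gas phase; the conditions behind a free energy are an ideal gas at 1 atm for each molecule, and 298.15 K. In electronic energy, -38.7 kcal/mol is computed as the reaction energy of the difluoromethyl member, -42.2 kcal/mol as that of the 4-chlorophenyl member: a difference of 3.5 kcal/mol, and the 4-chlorophenyl member lies lower. For the reaction energy in free energy the calculation returns -35.1 kcal/mol for the difluoromethyl member and -38.2 kcal/mol for the 4-chlorophenyl member: a difference of 3.1 kcal/mol, and the 4-chlorophenyl member lies lower. The difference, the 4-chlorophenyl member's reaction energy less the difluoromethyl member's, is itself a reaction energy: that of a formal exchange, the 4-chlorophenyl member's reaction run forwards and the difluoromethyl member's run backwards. The shifts from electronic energy to free energy are +3.6 kcal/mol (the difluoromethyl member) and +4.0 kcal/mol (the 4-chlorophenyl member); the difference reads -3.5 kcal/mol in electronic energy and -3.1 kcal/mol in free energy and so changes by 0.4 kcal/mol. From 59 reactions of this class 86 pairs were formed and counted: 0.3 kcal/mol is the median size of a difference's change, 3.6 kcal/mol that of a reaction energy's shift; in eight pairs out of ten the change is 0.7 kcal/mol or less; a lower member can be named in electronic energy in 54 pairs: in free energy the same member is lower in 49, the other in none, and the call is too close in 5; this pair was itself counted for the class. For a pair of the class that was not counted, the difference in free energy can be put equal to the one in electronic energy, a rule that is off by 0.7 kcal/mol or less eight times out of ten; of the 54 ranked pairs the ranking survives in 49; one reaction energy alone shifts by 3.6 kcal/mol in the median, at least double the 0.3 kcal/mol of a difference; agreement between the two settings is counted; the accuracy of the harmonic treatment is a separate matter. For this pair the rule is off by 0.4 kcal/mol, a miss within the 0.7 kcal/mol that covers eight pairs in ten; the ranking is the same both times: the 4-chlorophenyl member lies lower in electronic energy and in free energy.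

How often such an estimate holds was counted on some computed cases of the class; for further cases it may hold less often.

The electronic reaction energies are better taken from ωB97M-V/def2-TZVP, which on the same geometries gives -50.5 kcal/mol for the difluoromethyl member and -52.5 kcal/mol for the 4-chlorophenyl member.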